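`[CH:5]#[N+:3][O-:8].O=C(Oc1ccccc1)[CH:6]=[CH2:7]`

Look at the ring of five atoms in which everything happens: C5, N3 and O8 from `[CH:5]#[N+:3][O-:8]`, C6 and C7 from `O=C(Oc1ccccc1)[CH:6]=[CH2:7]`. You can read the changes straight off the drawings. C5-C7 forms and O8-C6 forms, and that closes the five-membered ring of `O=C(Oc1ccccc1)[C@H:6]1[O:8][N:3]=[CH:5][CH2:7]1`. C5-N3 drops to a double bond, and C7-C6 drops to a single bond. The phenyl ester group stays on C6 throughout, next to the ring oxygen in the product.

Now the question you came for: how high is the barrier? And what exactly do you mean by the word? One saddle point can carry several numbers. A convention is stated at the outset: barriers are counted from the separated molecules; unless something else is named they are given in electronic energy, in the gas phase, at ωB97M-V/def2-TZVP//B3LYP-D3(BJ)/def2-SVP. With that settled, the calculation gives a 10.6 kcal/mol barrier in electronic energy above the separated molecules at ωB97M-V/def2-TZVP//B3LYP-D3(BJ)/def2-SVP in the gas phase.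

What comes next beyond the bare electronic energy? Zero-point energy: going from electronic energy to electronic energy with zero-point energy at B3LYP-D3(BJ)/def2-SVP in the gas phase raises the barrier, counted from the separated molecules, by 1.5 kcal/mol. Then the thermal terms, where going from electronic energy to enthalpy at B3LYP-D3(BJ)/def2-SVP in the gas phase moves the barrier, counted from the separated molecules, by 0.4 kcal/mol, which counts as about the same. As a number to write down, you have an 11.0 kcal/mol barrier in enthalpy above the separated molecules at ωB97M-V/def2-TZVP//B3LYP-D3(BJ)/def2-SVP in the gas phase.

And free energy? Here the saddle point stands at a 23.7 kcal/mol barrier in free energy (harmonic, 1 atm) above the separated molecules at ωB97M-V/def2-TZVP//B3LYP-D3(BJ)/def2-SVP in the gas phase. How are the low modes handled? Treat them after Grimme and you obtain a 23.9 kcal/mol barrier in free energy (low modes after Grimme, 1 atm) above the separated molecules at ωB97M-V/def2-TZVP//B3LYP-D3(BJ)/def2-SVP in the gas phase.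

One choice is still open, the standard state. For a dissolved species, the standard state is the reference concentration of one mole per litre at which each free energy is quoted, in place of the reference pressure used for a gas. Quoted that way, the computed value is a 22.0 kcal/mol barrier in free energy (low modes after Grimme, 1 M) above the separated molecules at ωB97M-V/def2-TZVP//B3LYP-D3(BJ)/def2-SVP in the gas phase.

So much for the kind of energy. What happens if you keep the same geometries and change the level? Side by side, on the geometries optimised at B3LYP-D3(BJ)/def2-SVP, the saddle point's and those of the minima on both sides, the barrier in electronic energy above the separated molecules in the gas phase comes to 6.2 kcal/mol at B3LYP-D3(BJ)/def2-SVP, 9.5 kcal/mol at M06-2X/6-31G(d), 7.5 kcal/mol at PBE0-D3(BJ)/def2-TZVP, 10.0 kcal/mol at ωB97X-D/def2-SVP and 10.6 kcal/mol at ωB97M-V/def2-TZVP. You can also set each against the level of the geometry itself. To begin, going from B3LYP-D3(BJ)/def2-SVP to PBE0-D3(BJ)/def2-TZVP//B3LYP-D3(BJ)/def2-SVP, in electronic energy in the gas phase, raises the barrier, counted from the separated molecules, by 1.3 kcal/mol. Next, going from B3LYP-D3(BJ)/def2-SVP to M06-2X/6-31G(d)//B3LYP-D3(BJ)/def2-SVP, in electronic energy in the gas phase, raises the barrier, counted from the separated molecules, by 3.3 kcal/mol. And to close the series, going from B3LYP-D3(BJ)/def2-SVP to ωB97X-D/def2-SVP//B3LYP-D3(BJ)/def2-SVP, in electronic energy in the gas phase, raises the barrier, counted from the separated molecules, by 3.8 kcal/mol.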